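`C[C@H:6]1[C:4](=[O:2])[CH2:3][CH:9]=[C:8]1c1cccc([N+](=O)[O-])c1`

C6-C4 and C3-C4 are the two bonds to break in `C[C@H:6]1[C:4](=[O:2])[CH2:3][CH:9]=[C:8]1c1cccc([N+](=O)[O-])c1>>C/[CH:6]=[C:8](/c1cccc([N+](=O)[O-])c1)[CH:9]=[CH2:3].[C-:4]#[O+:2]`. The step drawn here, read from left to right, is a cheletropic loss of carbon monoxide from a cyclic ketone to a diene. The reactant is a five-membered cyclic ketone whose ring runs through C6, C4, C3, C9 and C8. C4 is the carbonyl carbon, with O2 on it. C3 is a methylene group. C6 carries a methyl group and one hydrogen, and it is the one stereocentre drawn. C8 and C9 share the ring double bond; C9 bears one hydrogen, and C8 bears a meta-nitrophenyl group and is bonded to C6. Breaking C6-C4 and C3-C4 takes C4 and O2 out of the ring as carbon monoxide. The double bond C4-O2 of the ketone becomes a triple bond, drawn with a formal negative charge on C4 and a formal positive charge on O2. The four carbons left behind, C3, C9, C8 and C6, make an open chain, the diene. C8-C9 drops to a single bond. C6-C8 rises to a double bond, and C9-C3 rises to a double bond, with C3 as the methylene end of the diene. C6 stops being a stereocentre, and in the diene as drawn its methyl group and the aryl group on C8 stand on opposite sides of C6-C8. All barriers rest on electronic energies from B3LYP-D3(BJ)/def2-SVP; as its zero a barrier has the reactant at its lowest located minimum; every structure stays as optimised in the gas phase; a solvent model changes the energy alone. In the gas phase this step's barrier is 57.5 kcal/mol; in a conductor-like polarizable continuum model of acetonitrile it is 59.7 kcal/mol, and the shift is +2.2 kcal/mol. In the class as counted, 453 steps, the median shift of the barrier is +1.9 kcal/mol; eight of ten lie between +1.0 kcal/mol and +2.4 kcal/mol; this step is one of the counted; it lies within that span. Turning to a further step of this class, add 1.9 kcal/mol to the value in the gas phase, and the result estimates that step's barrier in the conductor-like model of acetonitrile, in most cases within 0.9 kcal/mol (so far does the span reach from its median); the margin tells how well the one medium's barrier can stand in for the other's, nothing on the continuum model's accuracy. Carried out on this step, the rule gives 57.5 kcal/mol plus 1.9 kcal/mol, that is 59.4 kcal/mol; computed in the conductor-like model of acetonitrile, the barrier is 59.7 kcal/mol, and that leaves 0.3 kcal/mol, inside the margin; without the 1.9 kcal/mol of the rule the gap is 2.2 kcal/mol.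

How often such an estimate holds was counted on some computed cases of the class; for further cases it may hold less often.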